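Which bonds have to be made and broken in `[CH3:3][OH:9].Fc1cc(F)cc([N:8]=[CH2:1])c1>>[CH2:3]=[O:9].Fc1cc(F)cc([NH:8][CH3:1])c1`?

The step drawn here, read from left to right, is an uncatalysed transfer of two hydrogens from an alcohol to an imine.

Two bonds form, H3-C1 and H9-N8, and two break, H3-C3 and O9-H9. C3-O9 rises to a double bond, and C1-N8 drops to a single bond.

What are the two molecules on the left? One is methanol: C3 carries H3 and two further hydrogens, and O9 carries H9. The other is an imine whose C1 is a methylene end, doubly bonded to N8. N8 also carries a phenyl ring with a fluorine on each of its two meta positions.

Where does each transferred hydrogen go? H3 passes from C3 to C1, the carbon of the imine. H9 passes from O9 to N8, the nitrogen of the imine.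

What are the two molecules on the right? Formaldehyde stands where methanol stood: C3 has two hydrogens left and O9 has none. The imine has become an amine: C1 is now a methyl group on N8, and N8 bears the former H9.

A reaction energy is the difference between the separate, relaxed molecules of the two sides; the energies are electronic, in the gas phase; the geometries come from B3LYP-D3(BJ)/def2-SVP and stay the same at both levels.

At B3LYP-D3(BJ)/def2-SVP this step's reaction energy is -10.9 kcal/mol; at B3LYP-D3(BJ)/def2-TZVP it is -7.6 kcal/mol: the reaction energy shifts by +3.3 kcal/mol.

Over 168 counted steps of this class, shifts run from +1.2 kcal/mol to +3.2 kcal/mol in eight cases of ten, with a median of +2.1 kcal/mol; this step is among those counted and lies over that span.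

With a further step of this class in hand, the reaction energy at B3LYP-D3(BJ)/def2-TZVP is estimated as the one at B3LYP-D3(BJ)/def2-SVP plus 2.1 kcal/mol, allowing 1.1 kcal/mol, that span's farthest reach from its median; that margin is on the change of level alone.

For this step the rule yields -10.9 kcal/mol plus 2.1 kcal/mol, that is -8.8 kcal/mol; the calculation at B3LYP-D3(BJ)/def2-TZVP has -7.6 kcal/mol; the two values lie 1.2 kcal/mol apart, outside the margin.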